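A: We begin at the reactant end of the path, with the anion on the left of this scheme: `C1CC([C:2]2([C:8](=[O:9])[N-:3][Cl:7])CCC2)C1>>C1CC([C:2]2([N:3]=[C:8]=[O:9])CCC2)C1.[Cl-:7]`.
B: Walk me through that left side, atom by atom.
A: C2 is a ring carbon of a four-membered ring. It also carries a second four-membered ring through a single bond, and it is joined to C8. C8 holds O9 by a double bond and N3 by a single bond. N3 bears the negative charge and Cl7.
B: And the right side of the scheme?
A: There C2 is joined to N3, N3 to C8 by a double bond, and C8 to O9 by a double bond, while Cl7 stands apart as a chloride ion.
B: Which bonds have to change, then?
A: C2-N3 forms, C2-C8 breaks and N3-Cl7 breaks. C8-N3 rises to a double bond. Both four-membered rings stay as drawn.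
B: What do we call the step?
A: The step drawn here, read from left to right, is a Hofmann rearrangement of an N-haloamide anion to an isocyanate and a halide ion.
B: On what footing do the energies and geometries stand?
A: The level is B3LYP-D3(BJ)/ma-def2-SVP (with p functions on hydrogen) in a conductor-like polarizable continuum model of water, the energies are given in electronic energy and a barrier is counted from the minimum at the reactant end of the path, unless something else is named; the geometries were optimised in that medium too.
B: And the bond orders?
A: The bond orders are of Wiberg's kind, in the IAO basis and the charges are IAO charges.
B: Where do C2, N3 and Cl7 stand near the opening of the stretch in which the bonds change?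
A: 1% of the way along the stretch of the path in which the bonds change, the electronic energy at B3LYP-D3(BJ)/ma-def2-SVP (with p functions on hydrogen) in a conductor-like polarizable continuum model of water lies 4.1 kcal/mol above the minimum at the reactant end of the path; C2-N3 measures 2.37 Å (bond order 0.04), C2-C8 measures 1.58 Å (0.87), N3-Cl7 measures 1.98 Å (0.82).
B: Where along that stretch does the transition state lie?
A: 32% of the stretch of the path in which the bonds change lies before the transition state.
B: How high is it?
A: The climb to it comes out as a barrier of 12.4 kcal/mol above the minimum at the reactant end of the path, in electronic energy at B3LYP-D3(BJ)/ma-def2-SVP (with p functions on hydrogen) in a conductor-like polarizable continuum model of water. Beside that stands a barrier of 20.0 kcal/mol above the minimum at the reactant end of the path, in electronic energy at ωB97M-V/def2-TZVP//B3LYP-D3(BJ)/ma-def2-SVP (with p functions on hydrogen) in a conductor-like polarizable continuum model of water.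
B: How far have the three forming and breaking bonds changed at that saddle point?
A: At the transition state the three forming and breaking bonds stand, on average, at 41% of their change in bond order; under 40% counts as early and over 60% as late, so it is central; the per cent of the stretch measures something else, the place on the way.
B: Do C2-N3 and N3-Cl7 change together or one after the other?
A: Along the path N3-Cl7 changes before C2-N3. At C2, along the path C2-C8 changes before C2-N3. Along the path the bonds change in one stage.
B: By which point of the stretch has each of the three made half of its change?
A: N3-Cl7 has made half of its change by 27% of the stretch of the path in which the bonds change; C2-C8 has made half of its change by 39% of that stretch; C2-N3 has made half of its change by 57% of that stretch.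
B: What do C2-N3, C2-C8 and N3-Cl7 look like toward the far side of the stretch?
A: 99% of the way along the stretch of the path in which the bonds change, the electronic energy at B3LYP-D3(BJ)/ma-def2-SVP (with p functions on hydrogen) in a conductor-like polarizable continuum model of water lies 33.1 kcal/mol below the minimum at the reactant end of the path; C2-N3 measures 1.51 Å (bond order 0.86), C2-C8 measures 2.18 Å (0.05), N3-Cl7 measures 3.13 Å (0.01). The path goes on beyond the point at 99% of that stretch: the energy there is still 16.1 kcal/mol above the minimum at the product end of the path. The step has a reaction energy that comes to -49.2 kcal/mol between the minima at the two ends of the path, in electronic energy at B3LYP-D3(BJ)/ma-def2-SVP (with p functions on hydrogen) in a conductor-like polarizable continuum model of water. With the geometries unchanged, a better level, ωB97M-V/def2-TZVP, gives this step a reaction energy of -41.7 kcal/mol.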